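Bonds to make and break in `[H]/N=[C:1](C)\[CH:5]=[C:4](\N)[O:2]C>>[H]/N=[C:1](/C)[O:2]C.N[C:4]#[CH:5]`: C1-O2 forms, C1-C5 breaks and C4-O2 breaks. C4-C5 is a double bond in the reactant and a triple bond in the product.

Reading the drawing: C1 carries a methyl group and a doubly bonded nitrogen, C4 carries the amino group and O2, and C5 holds one hydrogen and links C1 to C4. O2 keeps its methyl group and ends up on C1. One molecule goes in, two come out. At the saddle point the reacting atoms form a ring of four atoms: C1, O2, C4 and C5.

Saddle point and the minima on both sides were optimised at B3LYP-D3(BJ)/def2-SVP. Every other level here is a single point on those geometries. How high is the barrier at each level? And how far does each number sit from the one at the geometry's own level?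

For the energies, the level is B3LYP-D3(BJ)/def2-SVP in the gas phase and the energies are given in electronic energy, unless something else is named; a barrier is counted from the minimum at the reactant end of the path. Starting point for these notes: the optimisation level itself has an 84.8 kcal/mol barrier in electronic energy above the minimum at the reactant end of the path at B3LYP-D3(BJ)/def2-SVP in the gas phase. The single point that keeps the basis set of the optimisation gives an 84.5 kcal/mol barrier in electronic energy above the minimum at the reactant end of the path at B3LYP/def2-SVP//B3LYP-D3(BJ)/def2-SVP in the gas phase. Two single points use another basis set. One of them gives an 88.9 kcal/mol barrier in electronic energy above the minimum at the reactant end of the path at M06-2X/def2-TZVP//B3LYP-D3(BJ)/def2-SVP in the gas phase. The other comes out with an 86.4 kcal/mol barrier in electronic energy above the minimum at the reactant end of the path at ωB97M-V/def2-TZVP//B3LYP-D3(BJ)/def2-SVP in the gas phase.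

Now the reaction energies, in the same order of levels. The calculation starts from a 33.5 kcal/mol reaction energy in electronic energy between the minima at the two ends of the path at B3LYP-D3(BJ)/def2-SVP in the gas phase. Next comes a 31.9 kcal/mol reaction energy in electronic energy between the minima at the two ends of the path at B3LYP/def2-SVP//B3LYP-D3(BJ)/def2-SVP in the gas phase. The two single points in the other basis set have a 29.2 kcal/mol reaction energy in electronic energy between the minima at the two ends of the path at M06-2X/def2-TZVP//B3LYP-D3(BJ)/def2-SVP in the gas phase and a 30.6 kcal/mol reaction energy in electronic energy between the minima at the two ends of the path at ωB97M-V/def2-TZVP//B3LYP-D3(BJ)/def2-SVP in the gas phase.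

Back to the barrier, for the shifts against the geometry's own level. The dispersion term comes up for its own line here: at B3LYP-D3(BJ)/def2-SVP, in electronic energy, the D3(BJ) dispersion term moves the barrier, counted from the minimum at the reactant end of the path, by 0.3 kcal/mol, which counts as about the same. Then the first of the two single points in the other basis set: going from B3LYP-D3(BJ)/def2-SVP to M06-2X/def2-TZVP//B3LYP-D3(BJ)/def2-SVP, in electronic energy in the gas phase, raises the barrier, counted from the minimum at the reactant end of the path, by 4.1 kcal/mol. And the remaining one: going from B3LYP-D3(BJ)/def2-SVP to ωB97M-V/def2-TZVP//B3LYP-D3(BJ)/def2-SVP, in electronic energy in the gas phase, raises the barrier, counted from the minimum at the reactant end of the path, by 1.6 kcal/mol.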